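Question: in the step `C[NH:6][CH2:5][O:7][CH:4](C)C>>C[NH:6][CH:4](C)C.[O:7]=[CH2:5]`, which bonds change, what does the saddle point look like, and how high is the barrier?

Read the drawn structures. In the reactant `C[NH:6][CH2:5][O:7][CH:4](C)C`, C4 carries two methyl groups and one hydrogen and is bonded to O7. O7 is bonded to the methylene carbon C5. C5 is bonded to N6, which carries a methyl group and one hydrogen. The products are the amine `C[NH:6][CH:4](C)C` and `[CH2:5]=[O:7]`. Between the two pictures C4-N6 forms, C4-O7 breaks, C5-N6 breaks, and C5-O7 rises to a double bond. The reacting atoms C4, O7, C5 and N6 make a ring of four atoms at the transition state.

From the structures alone, the forecaster reasoned that N6 would have to bond to C4 on the same side from which O7 departs. It judged such a substitution at a saturated secondary carbon to be strongly disfavoured, so it expected a very high barrier. The forecaster thought that the secondary carbon should bring that barrier down somewhat compared with a migrating methyl group. The forecaster pictured the transition state as something like an isopropyl cation between O7 and N6, and it reasoned that the two methyl groups on C4 would support this character. Both partial bonds to C4 were therefore expected to be long. C4-O7 should be heavily stretched, and the forecaster argued that the small ring and the same-side approach would keep N6 at an even greater distance. The forecaster concluded that the breaking of C4-O7 should be further along at the saddle point than the forming of C4-N6.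

Bond orders (Wiberg, IAO basis) and IAO charges are ours, at B3LYP-D3(BJ)/def2-SVP on the geometries of the RGD1 data set. The saddle point and the energies are that set's own: electronic energies at B3LYP-D3/TZVP in the gas phase, each side as the set optimised it, each molecule on its own. The set assigned the saddle point to this reaction with a trained classifier, and it reports no path followed from it at a DFT level.

The optimised saddle point shows 2.28 Å for C4-N6 and 2.36 Å for C4-O7 and 1.49 Å for C5-N6 at the transition state. The guess that C4-N6 would be longer than C4-O7 did not hold. For the forming bond, the forecast of 2.40 Å for C4-N6 was 0.12 Å too long, which counts as a hit. The forecast of 2.20 Å for C4-O7 was 0.16 Å too short. The bond orders tell how far each bond has changed: C4-O7 has made 63% of its change in bond order, and C5-N6 has made 12% of its change in bond order. Setting the two bonds at C4 side by side: the forecast that C4-O7 would be further along than C4-N6 at the transition state holds: at the transition state, C4-N6 is less advanced than C4-O7; by the shares of their change, 63% for C4-O7 and 34% for C4-N6. Over all three bonds, the three forming and breaking bonds have made 36% of their change in bond order on average, and the saddle point is early.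

Now the energies. The calculation finds a 67.6 kcal/mol barrier above the reactant. As to that height, the blind forecast of 86.0 kcal/mol for the barrier was 18.4 kcal/mol too high. The two sides compare through a reaction energy of 14.8 kcal/mol. The way back has a 52.8 kcal/mol reverse barrier above the separate products.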